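On the board we have two molecules. In `N#CC[C:6](CC#N)=[S+:2][O-:3]` the carbon C6 carries two cyanomethyl arms and is double-bonded to the sulfur S2, and S2 carries the oxygen O3. The drawing puts a formal plus on S2 and a formal minus on O3. In the alkyne `C[C:9]#[C:5]Br` the carbon C9 carries a methyl group and C5 carries a bromine. The two ends of the chain, C6 and O3, can each reach the alkyne, and there are two ways to pair them up. One path, the bromo-bearing carbon at carbon path, forms C6-C5 and O3-C9 and gives `C[C:9]1=[C:5](Br)[C:6](CC#N)(CC#N)[S:2][O:3]1`. The other path, the bromo-bearing carbon at oxygen path, forms C6-C9 and O3-C5 and gives `C[C:9]1=[C:5](Br)[O:3][S:2][C:6]1(CC#N)CC#N`. In both products the ring holds C6, S2, O3 and the two alkyne carbons, and C6 keeps both cyanomethyl arms. Each path is one reaction step, and at its transition state the reacting atoms form a ring of five atoms.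

Before any number, we retell a forecast made from the structures alone. The forecaster reasoned that the approach to C6 would be the demanding event, with the two cyanomethyl arms already there. It expected that O3 would be open to approach. It argued that bromine would be the larger alkyne substituent. It thought that C5 meeting C6 would put the larger alkyne end against the busier end of the chain. It reasoned that pairing C5 with O3 would keep the bromine clear of the arms, while the methyl-bearing C9 would meet C6. It thought that lone pairs on bromine would put frontier density on C9. That should suit C9 bonding to C6, with O3 matched to C5. The forecaster judged that both lines of argument would point the same way. The forecaster expected that the bromo-bearing carbon at oxygen path would have the lower barrier, and it expected that the preference would be modest.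

The level is ωB97M-V/def2-TZVP//B3LYP-D3(BJ)/def2-SVP in the gas phase and the energies are given in electronic energy, unless something else is named; a barrier is counted from the separated molecules. On the barriers: the blind forecast that the bromo-bearing carbon at oxygen path would have the lower barrier does not hold: the barrier in electronic energy above the separated molecules at ωB97M-V/def2-TZVP//B3LYP-D3(BJ)/def2-SVP in the gas phase on the bromo-bearing carbon at oxygen path, 25.6 kcal/mol, is higher than that on the bromo-bearing carbon at carbon path, 20.9 kcal/mol. As for the size of the separation, the blind forecast of 2.5 kcal/mol for the gap by which the bromo-bearing carbon at oxygen path would lie below the other, both barriers taken in electronic energy above the separated molecules at ωB97M-V/def2-TZVP//B3LYP-D3(BJ)/def2-SVP in the gas phase, came out 7.2 kcal/mol too large. The bromo-bearing carbon at carbon path is favoured over the bromo-bearing carbon at oxygen path, of the paths computed: the barrier in electronic energy above the separated molecules at ωB97M-V/def2-TZVP//B3LYP-D3(BJ)/def2-SVP in the gas phase of the bromo-bearing carbon at oxygen path lies 4.7 kcal/mol above that of the bromo-bearing carbon at carbon path.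

Now the saddle points. The bond orders are of Wiberg's kind, in the IAO basis and the charges are IAO charges, at B3LYP-D3(BJ)/def2-SVP. The transition state is early in both paths, and the two paths are about the same in the mean share of their change in bond order that the two forming bonds have made, the charge on C6 and the synchronicity, all at the transition state. What we can still set side by side are the charges on O3 and on the two alkyne carbons, each of which has a new partner on the other path. We read -0.71 e on O3 at the transition state of the bromo-bearing carbon at carbon path, -0.25 e on C5 and 0.06 e on C9. For the rival path we read -0.69 e on O3 at the transition state of the bromo-bearing carbon at oxygen path, -0.08 e on C9 and -0.13 e on C5.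

Now the two products, each with its ring closed. The reaction energy in electronic energy between the separate, relaxed molecules of the two sides at ωB97M-V/def2-TZVP//B3LYP-D3(BJ)/def2-SVP in the gas phase on the bromo-bearing carbon at carbon path, -60.1 kcal/mol, is lower than that on the bromo-bearing carbon at oxygen path, -55.5 kcal/mol. Finally, the barrier in electronic energy above the separated molecules at B3LYP-D3(BJ)/def2-SVP in the gas phase on the bromo-bearing carbon at carbon path, 10.3 kcal/mol, is lower than that on the bromo-bearing carbon at oxygen path, 15.4 kcal/mol.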